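`FC(F)(F)[C:5]1=[C:8](C(F)(F)F)[C@@:7]2(c3cccc(Cl)c3)O[C@@H:3]1[CH:9]=[CH:4]2>>FC(F)(F)[c:5]1[c:8](C(F)(F)F)[c:7](-c2cccc(Cl)c2)o[cH:3]1.[CH:4]#[CH:9]`

`COC(=O)C[C@:7]12O[C@H:3]([CH:9]=[CH:4]1)[C:5](C(F)(F)F)=[C:8]2C(F)(F)F>>COC(=O)C[c:7]1o[cH:3][c:5](C(F)(F)F)[c:8]1C(F)(F)F.[CH:4]#[CH:9]`

One class holds both reactions shown: taken from left to right as drawn, either one is a retro-Diels-Alder loss of an alkyne from a 7-oxanorbornadiene to a furan.

Both left-hand sides hold the same bicyclic core: a six-membered carbon ring, C3, C5, C8, C7, C4 and C9, with an oxygen bridge joining C3 and C7. The double bond C8-C5 carries a trifluoromethyl group at each end, C9-C4 is a second double bond with a hydrogen at each end, and C3 carries a hydrogen. Both right-hand sides hold two molecules: a furan, whose five-membered ring is made of the oxygen, C3, C5, C8 and C7, and acetylene, which holds C4 and C9.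

Two bonds are gone on the right-hand side of both reactions: C7-C4 and C3-C9. C7-C8 and C5-C3, single on the left, are double bonds in the furan, and C8-C5 drops to a single bond. C9-C4, double on the left, is the triple bond of acetylene.

The one group that is changed stands on C7. In the 3-chlorophenyl member, a carbon of the chlorinated benzene ring is bonded to C7, and the chlorine stands further off. In the (methoxycarbonyl)methyl member, a methylene carbon is bonded to C7, and the ester stands further off. On the left-hand side, C7 is a bridgehead and an end of the breaking bond C7-C4. On the right-hand side, the group is on the furan carbon C7, between the ring oxygen and C8.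

The four reaction energies are electronic energies, computed for the gas phase; a difference of 1.0 kcal/mol or less is too close to call; above that, the lower reaction energy is the more negative or less positive one; at neither level is a structure relaxed again: reactants and products stand as optimised at B3LYP-D3(BJ)/def2-SVP; right-hand side less left-hand side, taken between the separate, relaxed molecules of the two sides: that is either member's reaction energy.

At B3LYP-D3(BJ)/def2-SVP the 3-chlorophenyl member shows a reaction energy of 12.1 kcal/mol, the (methoxycarbonyl)methyl member one of 14.3 kcal/mol; the 3-chlorophenyl member's reaction energy is the lower of the two, by 2.2 kcal/mol.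

For the reaction energy at ωB97M-V/def2-TZVP the calculation returns 14.5 kcal/mol for the 3-chlorophenyl member and 15.6 kcal/mol for the (methoxycarbonyl)methyl member: the 3-chlorophenyl member is lower in reaction energy by 1.1 kcal/mol.

On paper, the (methoxycarbonyl)methyl member's reaction forwards and the 3-chlorophenyl member's backwards add up to an exchange, whose energy is the (methoxycarbonyl)methyl member's reaction energy less the 3-chlorophenyl member's.

Between B3LYP-D3(BJ)/def2-SVP and ωB97M-V/def2-TZVP the shifts in reaction energy are +2.4 kcal/mol for the 3-chlorophenyl member, +1.3 kcal/mol for the (methoxycarbonyl)methyl member; the difference reads +2.2 kcal/mol at B3LYP-D3(BJ)/def2-SVP and +1.1 kcal/mol at ωB97M-V/def2-TZVP and so changes by 1.1 kcal/mol.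

For 202 counted pairs from 157 reactions of the class, the median shift of a reaction energy is 1.8 kcal/mol in size, the median change of a difference 0.4 kcal/mol; eight in ten differences change by 1.2 kcal/mol or less; of 108 pairs with a lower member at B3LYP-D3(BJ)/def2-SVP, that member is still the lower at ωB97M-V/def2-TZVP in 98, the other one in none, and the call is too close in 10; this pair is one of the pairs counted for the class.

For a pair of the class that was not counted, the difference at B3LYP-D3(BJ)/def2-SVP serves as the estimate at ωB97M-V/def2-TZVP, to within 1.2 kcal/mol eight times out of ten; the ranking is kept in 98 of 108 ranked pairs; single reaction energies are shifted at least twice as much, 1.8 kcal/mol against 0.4 kcal/mol in the median; the 1.2 kcal/mol reflects how the differences scatter, not how accurate either level is.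

The rule, applied to this pair, misses by 1.1 kcal/mol, within the 1.2 kcal/mol allowed; the ranking is the same both times: the 3-chlorophenyl member lies lower at B3LYP-D3(BJ)/def2-SVP and at ωB97M-V/def2-TZVP.

How often such an estimate holds was counted on some computed cases of the class; for further cases it may hold less often.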